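I start at the reactant end, with nothing changed yet. Two molecules lie in front of me. One is `Br[C:9]#[N+:3][O-:2]`. It is a short chain: bromine on C9, C9 triply bonded to N3, N3 carrying a positive formal charge, O2 carrying a negative one. The other is `C=CC(=O)OC[CH:6]=[CH2:4]`. It has two alkene groups. One sits next to the ester carbonyl. The other is the allyl end, C6 and C4, held to the ester oxygen through a methylene group. The labels tell me that the allyl alkene is the one that reacts. I leave the acrylate end alone.

Now the product, `C=CC(=O)OC[C@H:6]1[C:9](Br)=[N:3][O:2][CH2:4]1`. I read the ring atom by atom: C6, C9, N3, O2, C4, and back to C6. That is a ring of five atoms. Bromine stays on C9. The ester side chain hangs from C6.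

I list the changes. C9-C6 forms. O2-C4 forms. C9-N3 drops to a double bond. C6-C4 drops to a single bond. That is the whole bookkeeping as drawn. At the transition state the reacting atoms form a ring of five atoms.

What is open? Where do the two pairs of atoms stand at the start of the stretch? Where on the path does the transition state lie? How high is it? Does the path run in one go, or does it pause? Where along the stretch does each new bond reach its midpoint? What is left to do at the product end?

Two conventions, then I walk. For the energies, unless something else is named, an energy here is an electronic energy at B3LYP-D3(BJ)/def2-SVP in the gas phase, and a barrier is counted from the complex of the two partners. For the bonds, bond orders are Wiberg bond orders in the IAO basis.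

I look at the two gaps that must close, carbon to carbon and oxygen to carbon. In the calculation, at 1% of the stretch of the path in which the bonds change the electronic energy at B3LYP-D3(BJ)/def2-SVP in the gas phase is 7.1 kcal/mol above the complex of the two partners, with C9-C6 at 2.64 Å (bond order 0.05), O2-C4 at 2.61 Å (0.05).

Next I want the top. On its location, the transition state lies at 32% of the stretch of the path in which the bonds change. I look at the same two gaps there: at 32% of the stretch of the path in which the bonds change the electronic energy at B3LYP-D3(BJ)/def2-SVP in the gas phase is 12.3 kcal/mol above the complex of the two partners, with C9-C6 at 2.27 Å (bond order 0.26), O2-C4 at 2.34 Å (0.22). Judged by how far the bond changes have come, the transition state is early.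

The height comes as a 12.3 kcal/mol barrier in electronic energy above the complex of the two partners at B3LYP-D3(BJ)/def2-SVP in the gas phase. On the same geometry, the second method yields a 15.6 kcal/mol barrier in electronic energy above the complex of the two partners at ωB97M-V/def2-TZVP//B3LYP-D3(BJ)/def2-SVP in the gas phase.

Is there a pause anywhere along the way? As computed, the path runs in one stage.

Now the midpoints of the two new bonds. For the carbon-carbon bond, C9-C6 is half changed at 48% of the stretch of the path in which the bonds change. For the oxygen-carbon bond, O2-C4 is half changed at 54% of that stretch.

Last, the product end. I look once again at the two new ring bonds and at the energy. There, at 98% of the stretch of the path in which the bonds change the electronic energy at B3LYP-D3(BJ)/def2-SVP in the gas phase is 32.9 kcal/mol below the complex of the two partners, with C9-C6 at 1.58 Å (bond order 0.95), O2-C4 at 1.64 Å (0.85).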